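What stands on the atoms that react? In `CC(=O)[C:3]#[N+:5][O-:4]`, C3 carries an acetyl group and is triple-bonded to N5, and N5 carries O4; N5 bears a formal positive charge and O4 a formal negative charge. In `CN(C)C(=O)[C:6]#[CH:8]`, C6 carries a dimethylamide group through its carbonyl carbon, and C8 is the alkyne end with one hydrogen. The product as drawn is `CC(=O)[c:3]1[n:5][o:4][c:6](C(=O)N(C)C)[cH:8]1`.

The step drawn here, read from left to right, is a 1,3-dipolar cycloaddition of a nitrile oxide to an alkyne.

Which bonds are new? Two bonds form. C3-C8 joins the acetyl-bearing carbon of the nitrile oxide to the hydrogen-bearing carbon of the alkyne. O4-C6 joins the oxygen of the nitrile oxide to the alkyne carbon that bears the dimethylamide group.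

What becomes of the two triple bonds? Each stays between the same two atoms, now as a bond of a ring. With the ring written in localised bonds, C3-N5 drops to a double bond, and C8-C6 drops to a double bond.

How do the reacting atoms stand at the saddle point? There, C3, N5, O4, C6 and C8 form a ring of five atoms.

What is new in the product? It holds a five-membered ring with one oxygen and one nitrogen as neighbours, and the two formal charges are gone. The acetyl group, the dimethylamide group and the hydrogen are now substituents of that ring.

Both barriers are electronic energies in the gas phase, counted from the separated molecules, on geometries from B3LYP-D3(BJ)/def2-SVP.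

From B3LYP-D3(BJ)/def2-SVP to B3LYP-D3(BJ)/def2-TZVP this step's barrier goes from 3.2 kcal/mol to 6.0 kcal/mol: by +2.8 kcal/mol.

Of its class 107 steps are computed alike: for them that move has a median of +2.8 kcal/mol, and eight of ten lie between +2.2 kcal/mol and +3.7 kcal/mol: this step lies inside that span.

A next step of this class computed alike: its barrier at B3LYP-D3(BJ)/def2-SVP plus the class's median, give or take 0.9 kcal/mol, is what to expect at B3LYP-D3(BJ)/def2-TZVP: it held in eight of ten or more of these steps.

Held against this step: the sum, 6.0 kcal/mol, lies 0.0 kcal/mol from the barrier at B3LYP-D3(BJ)/def2-TZVP, 6.0 kcal/mol: inside the allowance.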